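Start with what the drawing gives you: `C[N:8]1[C:9](=[O:3])[C:7](=O)[C:5](Cl)=[C:1]1c1c(F)c(F)c(F)c(F)c1F`. You are looking at a five-membered ring. N8 carries a methyl group, C9 and C7 are two neighbouring carbonyl carbons, C5 carries the chlorine, and C1 carries the aryl group. C1 and C5 share the ring's double bond.

Now the step as drawn: `C[N:8]1[C:9](=[O:3])[C:7](=O)[C:5](Cl)=[C:1]1c1c(F)c(F)c(F)c(F)c1F>>C/[N:8]=[C:1](\c1c(F)c(F)c(F)c(F)c1F)[C:5](Cl)=[C:7]=O.[C-:9]#[O+:3]`. What leaves? Carbon monoxide, built from C9 and its oxygen. Two bonds break, N8-C9 and C9-C7. In the product N8-C1 rises to a double bond, C7-C5 rises to a double bond, C9-O3 rises to a triple bond and C5-C1 drops to a single bond.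

What is changed between the two members? Only the aryl group. The reaction above has the pentafluorophenyl group, and the partner molecule is `C[N:8]1[C:9](=[O:3])[C:7](=O)[C:5](Cl)=[C:1]1c1cccc(F)c1`, with the 3-fluorophenyl group. Where does that group sit? It stands on C1, and C1 is next to N8, which loses its bond to C9.

What would you expect from the structures alone? The forecaster reasoned that the 3-fluorophenyl ring would conjugate with the C1-C5 double bond in the reactant and would forfeit part of that stabilisation at the transition state. The pentafluorophenyl ring was thought to be twisted out of plane already and to have less of that stabilisation to forfeit. The forecaster reasoned that the five fluorines should withdraw electron density from C1 and make it a better acceptor for the lone pair on N8. The forecaster concluded that the pentafluorophenyl member would have the lower barrier, and it guessed how wide the gap would be.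

The level is ωB97M-V/def2-TZVP//B3LYP-D3(BJ)/def2-SVP in the gas phase and the energies are given in electronic energy, unless something else is named; a barrier is counted from the reactant at its lowest located minimum. The blind forecast that the pentafluorophenyl member would have the lower barrier holds: the barrier in electronic energy above the reactant at its lowest located minimum at ωB97M-V/def2-TZVP//B3LYP-D3(BJ)/def2-SVP in the gas phase for the pentafluorophenyl member, 45.6 kcal/mol, is lower than that for the 3-fluorophenyl member, 47.3 kcal/mol. As for the size of the gap, the blind forecast of 1.5 kcal/mol for the gap by which the pentafluorophenyl member would lie below the other, both barriers taken in electronic energy above the reactant at its lowest located minimum at ωB97M-V/def2-TZVP//B3LYP-D3(BJ)/def2-SVP in the gas phase, came out 0.2 kcal/mol too small, which counts as a hit.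

What does the change of aryl group do to the barrier, then? In the calculation, the barrier in electronic energy above the reactant at its lowest located minimum at ωB97M-V/def2-TZVP//B3LYP-D3(BJ)/def2-SVP in the gas phase of the 3-fluorophenyl member lies 1.7 kcal/mol above that of the pentafluorophenyl member.

Now go to the two saddle points, bond by bond. Begin at N8-C9, the bond at the atom next to C1, then go on to C9-C7. The optimised structures have 2.17 Å for N8-C9 and 2.27 Å for C9-C7 at the transition state of the pentafluorophenyl member, against 2.16 Å for N8-C9 and 2.31 Å for C9-C7 at the transition state of the 3-fluorophenyl member. Look again at the second bond: C9-C7 at the transition state of the 3-fluorophenyl member, 2.31 Å, is longer than that bond at the transition state of the pentafluorophenyl member, 2.27 Å.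

Before you compare how far the bonds have come, one word on terms: by bond order is meant the Wiberg bond order in the IAO basis, at B3LYP-D3(BJ)/def2-SVP. The two members are about the same in the N8-C9 distance, the mean share of their change in bond order that the two breaking bonds have made and the synchronicity, all at the transition state. And where do these saddle points sit on the path? The transition state is late in both members.

Where does the step end? The reaction energy in electronic energy between the separate, relaxed molecules of the two sides at ωB97M-V/def2-TZVP//B3LYP-D3(BJ)/def2-SVP in the gas phase for the pentafluorophenyl member, 33.5 kcal/mol, is lower than that for the 3-fluorophenyl member, 35.9 kcal/mol.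

Finally, for you to compare with the barriers above, the barrier in electronic energy above the reactant at its lowest located minimum at B3LYP-D3(BJ)/def2-SVP in the gas phase for the 3-fluorophenyl member, 50.4 kcal/mol, is higher than that for the pentafluorophenyl member, 48.2 kcal/mol.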